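The opening thought on seeing `[Cl:4][C:2][Cl:8].CCC(C)(C)[C:7]#[CH:6]>>CCC(C)(C)[C:7]1=[CH:6][C@@:2]1([Cl:4])[Cl:8]` is a plain one: a single carbon, C2, has to end up bonded to both C6 and C7. The step drawn here, read from left to right, is an addition of a singlet carbene to an alkyne (a cyclopropene forms). Partner A is `[Cl:4][C:2][Cl:8]`, which bears C2, Cl4 and Cl8, and partner B is `[CH:6]#[C:7]C(C)(C)CC`, which bears C6 and C7. As drawn, C2 carries two chlorine atoms, C6 is the terminal carbon with its hydrogen, and C7 carries a quaternary carbon with two methyl groups and an ethyl group. Two bonds form, C2-C6 and C2-C7, and the three-membered ring of the product holds a double bond between the former alkyne carbons.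

From the structures alone, the approach would be expected to be side-on, with the empty p orbital of C2 taking electron density from the alkyne pi system and its filled lone pair starting to give some back. The forecaster reasoned that both new bonds would form in one step and that the approach would be uneven. The forecaster argued that the group on C7 would release electrons and make C7 the more nucleophilic end at the outset, which is probably mistaken, since such a group usually makes the far carbon, here C6, the more nucleophilic one. It reasoned that the same group was large and would tilt the carbene toward the terminal carbon C6. The forecaster concluded that C2-C6 would be the shorter forming distance at the transition state and that C2-C7 would be the longer one, with the attack at C6 advanced and the bond to C7 lagging.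

The forecaster reasoned that two strong sigma bonds in place of one pi bond would make the step exothermic. It argued that a stabilised carbene and a weak pi donor should still demand some activation, and that the alkyl substituent should lower the barrier slightly. It guessed one figure for the barrier above the separated molecules. The forecaster inferred from the exothermicity and the long forming distances that the transition state would be early, with a look closer to the separated partners than to the ring.

The calculation can now be taken item by item. The optimised saddle point has a single imaginary frequency of 208i cm-1, and the path runs in one stage. The two forming bonds come next. C2 reaches the terminal carbon with C2-C6 at 2.56 Å at the transition state. The forecast of 2.05 Å for C2-C6 is 0.51 Å shorter than the calculated value. At the substituted carbon the structure has C2-C7 at 2.20 Å. The forecast of 2.50 Å for C2-C7 is 0.30 Å longer than the calculated value. Set side by side, C2-C7 at the transition state, 2.20 Å, is shorter than C2-C6, 2.56 Å. The path ends in the closed ring with C2-C6 at 1.45 Å at the product end of the path and C2-C7 at 1.46 Å. Of the stretching of the two forming bonds in the imaginary mode, C2-C7 makes up 76%.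

Distances alone leave open how much bonding has developed. For that question, by bond order is meant the Wiberg bond order in the IAO basis, by charge the IAO charge, at B3LYP-D3(BJ)/def2-SVP. The transition state has C2-C6 with a bond order of 0.26 at the transition state and C2-C7 with a bond order of 0.26. The bonds already present in the partners stand there with C6-C7 with a bond order of 2.59, Cl4-C2 with a bond order of 1.19 and C2-Cl8 with a bond order of 1.19. The reactant end of the path has C2 with a charge of -0.20 e at the reactant end of the path, C6 with a charge of -0.25 e and C7 with a charge of -0.01 e. The transition state has C2 with a charge of -0.20 e at the transition state, C6 with a charge of -0.20 e and C7 with a charge of 0.04 e.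

How far along the path does the saddle point stand? The two forming bonds have made 23% of their change in bond order on average, and at the transition state, C2-C7 and C2-C6 are about equally far along. The blind forecast that the transition state would be early holds: the saddle point is early.

The frontier orbitals of the separate partners are the next thing to read. Partner A has the HOMO of partner A at -7.1 eV at B3LYP-D3(BJ)/def2-SVP and the LUMO of partner A at -3.4 eV at B3LYP-D3(BJ)/def2-SVP. Partner B has the HOMO of partner B at -7.3 eV at B3LYP-D3(BJ)/def2-SVP and the LUMO of partner B at 1.3 eV at B3LYP-D3(BJ)/def2-SVP. The gap from the HOMO of partner A to the LUMO of partner B at B3LYP-D3(BJ)/def2-SVP, 8.4 eV, is larger than the gap from the HOMO of partner B to the LUMO of partner A at B3LYP-D3(BJ)/def2-SVP, 3.9 eV.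

That leaves the energies. For all of them, barriers are counted from the separated molecules; unless something else is named they are given in electronic energy, in the gas phase, at ωB97M-V/def2-TZVP//B3LYP-D3(BJ)/def2-SVP. Bending the partners into their shapes at the saddle point has a price: the electronic distortion energy of partner B at B3LYP-D3(BJ)/def2-SVP in the gas phase, 2.8 kcal/mol, is larger than that of partner A, 0.5 kcal/mol. Against it stands an electronic interaction energy of -6.3 kcal/mol between the two distorted partners at the transition state at B3LYP-D3(BJ)/def2-SVP in the gas phase. Over the whole step the calculation gives a reaction energy of -68.8 kcal/mol in electronic energy between the separate, relaxed molecules of the two sides at ωB97M-V/def2-TZVP//B3LYP-D3(BJ)/def2-SVP in the gas phase. The climb to the saddle point comes out as a barrier of 5.7 kcal/mol in electronic energy above the complex of the two partners at ωB97M-V/def2-TZVP//B3LYP-D3(BJ)/def2-SVP in the gas phase. The figure for this discussion is a barrier of 1.9 kcal/mol in electronic energy above the separated molecules at ωB97M-V/def2-TZVP//B3LYP-D3(BJ)/def2-SVP in the gas phase. The blind forecast of 7.0 kcal/mol for the barrier in electronic energy above the separated molecules at ωB97M-V/def2-TZVP//B3LYP-D3(BJ)/def2-SVP in the gas phase lies 5.1 kcal/mol over the calculated value.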